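`Br/[CH:1]=[CH:9]/[CH:2]=[CH2:5].N#C/[CH:8]=[CH:7]/Cl`

I start with the ring in which the bonds change. At the saddle point the reacting atoms form a ring of six: C1, C9, C2, C5, C8, C7. The shape there is endo.

I read the two molecules. The diene is `Br/[CH:1]=[CH:9]/[CH:2]=[CH2:5]`. Bromine sits on C1, and C5 is the methylene end. The other molecule is `N#C/[CH:8]=[CH:7]/Cl`. The cyano group sits on C8, chlorine on C7.

Now the bonds. C5-C8 forms. C1-C7 forms. That joins both ends of the diene to the two alkene carbons. C2-C9 rises to a double bond. C5-C2 drops to a single bond. C9-C1 drops to a single bond. C8-C7 drops to a single bond. The product is `N#C[C@H]1CC=C[C@@H](Br)[C@@H]1Cl`, a cyclohexene that carries bromine, chlorine and the cyano group on three neighbouring carbons.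

How high is the barrier? I need a convention before any energy, and it is this: unless something else is named, an energy here is an electronic energy at B3LYP-D3(BJ)/def2-SVP in the gas phase, and a barrier is counted from the separated molecules. The saddle point and the minima on both sides were optimised there, and every other level is a single point on those geometries.

For the geometry's own level I get a 14.1 kcal/mol barrier in electronic energy above the separated molecules at B3LYP-D3(BJ)/def2-SVP in the gas phase. Beside it stands a reaction energy in electronic energy between the separate, relaxed molecules of the two sides at B3LYP-D3(BJ)/def2-SVP in the gas phase that comes to -46.3 kcal/mol.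

What does each other level give for this saddle point? I take the level with the same functional name and the other basis set next. There, the calculation finds a 17.7 kcal/mol barrier in electronic energy above the separated molecules at B3LYP-D3(BJ)/def2-TZVP//B3LYP-D3(BJ)/def2-SVP in the gas phase. As for the shift, in electronic energy in the gas phase, the change from B3LYP-D3(BJ)/def2-SVP to B3LYP-D3(BJ)/def2-TZVP//B3LYP-D3(BJ)/def2-SVP raises the barrier, counted from the separated molecules, by 3.6 kcal/mol.

On to the next name. On the same geometries comes a 15.4 kcal/mol barrier in electronic energy above the separated molecules at PBE0-D3(BJ)/def2-TZVP//B3LYP-D3(BJ)/def2-SVP in the gas phase. Against the starting level, in electronic energy in the gas phase, the change from B3LYP-D3(BJ)/def2-SVP to PBE0-D3(BJ)/def2-TZVP//B3LYP-D3(BJ)/def2-SVP raises the barrier, counted from the separated molecules, by 1.3 kcal/mol.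

Then the third one with this basis set. I note a 19.7 kcal/mol barrier in electronic energy above the separated molecules at M06-2X/def2-TZVP//B3LYP-D3(BJ)/def2-SVP in the gas phase. In electronic energy in the gas phase, the change from B3LYP-D3(BJ)/def2-SVP to M06-2X/def2-TZVP//B3LYP-D3(BJ)/def2-SVP raises the barrier, counted from the separated molecules, by 5.6 kcal/mol.

One level is left. Its answer is a 19.0 kcal/mol barrier in electronic energy above the separated molecules at ωB97X-D/def2-SVP//B3LYP-D3(BJ)/def2-SVP in the gas phase. In electronic energy in the gas phase, the change from B3LYP-D3(BJ)/def2-SVP to ωB97X-D/def2-SVP//B3LYP-D3(BJ)/def2-SVP raises the barrier, counted from the separated molecules, by 4.9 kcal/mol.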